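Stand with me at the reactant end of the path, where every bond is still as drawn. The molecule is `C/[CH:8]=[CH:2]/[CH2:4][O:9][c:3]1cc[c:10]([N+](=O)[O-])[cH:11][cH:1]1`. Look at what is joined to what. O9 sits on the ring carbon C3 and carries the methylene C4. C4 is bonded to C2, and C2 is doubly bonded to C8, which bears a methyl group. In the six-membered ring, C1 is the neighbour of C3, C11 comes next, and C10 carries the nitro group.

Now look at the product, `C[C@H:8]([CH:2]=[CH2:4])[C@@H:1]1[C:3](=[O:9])C=C[C:10]([N+](=O)[O-])=[CH:11]1`. What must happen to get there? The bond C1-C8 forms. The bond O9-C4 breaks. C3-O9 rises to a double bond, and C4-C2 rises to a double bond as well, while C2-C8 drops to a single bond. So the chain has turned end for end: it was held through C4, and it is now held through C8. Count the atoms that take part: C1, C3, O9, C4, C2 and C8. These six form the ring at the transition state, and its shape is a boat. C11 and C10 lie outside that ring.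

That leaves you with questions the drawings cannot answer. Do the new bond and the breaking bond change together or one after the other? Where on the path does the transition state lie? How high is the barrier?

Two conventions, so that you can read what comes. On the bonds, by bond order is meant the Wiberg bond order in the IAO basis, by charge the IAO charge. On the energies, barriers are counted from the minimum at the reactant end of the path; unless something else is named they are given in electronic energy, in the gas phase, at B3LYP-D3(BJ)/def2-SVP.

Walk along the path now and stop at a point near the start of the stretch. Keep your eyes on two distances there, the one from C1 to C8 and the one from O9 to C4. 24% into the stretch of the path in which the bonds change, the electronic energy at B3LYP-D3(BJ)/def2-SVP in the gas phase stands at 28.4 kcal/mol above the minimum at the reactant end of the path; C1-C8 is 2.64 Å long (bond order 0.07), O9-C4 is 1.90 Å long (0.55).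

What is the sequence of the two? In the calculation, along the path C1-C8 lags behind O9-C4. You can put marks on it: O9-C4 reaches half of its change at 30% of the stretch of the path in which the bonds change, whereas C1-C8 reaches half of its change at 69% of that stretch.

Where is the top? The computed profile says that the transition state lies at 60% of that stretch. How does it stand there with the two bonds? O9-C4 is further along than C1-C8 at the transition state.

And the height? The path's own top amounts to a 36.3 kcal/mol barrier in electronic energy above the minimum at the reactant end of the path at B3LYP-D3(BJ)/def2-SVP in the gas phase. A second treatment of the same geometries yields a 43.1 kcal/mol barrier in electronic energy above the minimum at the reactant end of the path at ωB97M-V/def2-TZVP//B3LYP-D3(BJ)/def2-SVP in the gas phase.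

Go on past the top to the product end of the stretch. Look once again at the same two pairs of atoms, and ask yourself what holds the chain to the ring now. 99% into the stretch of the path in which the bonds change, the electronic energy at B3LYP-D3(BJ)/def2-SVP in the gas phase stands at 26.9 kcal/mol above the minimum at the reactant end of the path; C1-C8 is 1.67 Å long (bond order 0.84), O9-C4 is 2.73 Å long (0.01).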